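Let us start with what stands on the board. The reactant is `C=C(C=O)/C(O)=C\C`, with labels `C=[C:8]([CH:1]=O)/[C:4](O)=[CH:5]\C`. C8 carries a terminal methylene group, the formyl carbon C1 and the enol carbon C4. C4 bears the hydroxyl group and is doubly bonded to C5, and C5 carries a methyl group and a hydrogen. The product is `C=[C:8]=[C:4](O)[C@H:5](C)[CH:1]=O`. There the formyl group sits on C5, which is now saturated and stereogenic, and C8 stands in the middle of an allene.

Reading one drawing against the other, we get the bond list. C1-C5 forms. C8-C1 breaks. C4-C8 rises to a double bond, and C4-C5 drops to a single bond. The reacting atoms C1, C8, C4 and C5 form a ring of four atoms at the transition state, so we are looking at a formyl group that moves from one end of a three-carbon unit to the other.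

Before we look at any number, here is what a forecaster made of the drawings alone. The forecaster reasoned that the hydroxyl group on C4 pushes electron density into the enol double bond, so that C5 should act as the nucleophilic end. It reasoned that the aldehyde carbon C1 should be the electrophilic partner. From this it expected C5 to reach for C1 in an aldol-like way, with C1-C5 changing before C8-C1. The path through its one saddle point would then run in two stages. The forecaster thought that a conjugated enal traded for a cumulated allene and an isolated aldehyde should cost energy, so that the transition state should be late. It expected a shift of a carbon group across three carbons to be costly, and it guessed a barrier on that reasoning.

Now we walk along the path. We write two conventions on the board: the level is B3LYP-D3(BJ)/def2-SVP in the gas phase and the energies are given in electronic energy, unless something else is named; a barrier is counted from the minimum at the reactant end of the path. Also, the bond orders are of Wiberg's kind, in the IAO basis and the charges are IAO charges.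

We begin at the reactant end of the stretch and ask where C1 stands relative to its old and its new partner. 1% into the stretch of the path in which the bonds change, the electronic energy at B3LYP-D3(BJ)/def2-SVP in the gas phase stands at 17.4 kcal/mol above the minimum at the reactant end of the path; C1-C5 is 2.92 Å long (bond order 0.03), C8-C1 is 1.51 Å long (0.96).

Next we go to the top of the profile and look at the same two distances. 66% into that stretch the energy stands at 68.2 kcal/mol; C1-C5 is 1.90 Å long (bond order 0.51), C8-C1 is 1.90 Å long (0.50).

Which of the two bonds moves ahead of the other? On the sequence, the blind forecast that C1-C5 would change before C8-C1 along the path does not hold: along the path C8-C1 and C1-C5 change together. As to the number of stages, the forecast that the path would run in two stages does not hold: the path has a single stage. The forecast that the transition state would be late does not hold: judged by how far the bond changes have come, the transition state is central.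

What remains is the height of the climb. The calculation gives a barrier of 68.2 kcal/mol in electronic energy above the minimum at the reactant end of the path at B3LYP-D3(BJ)/def2-SVP in the gas phase. A single point on the same geometry yields a barrier of 65.8 kcal/mol in electronic energy above the minimum at the reactant end of the path at ωB97M-V/def2-TZVP//B3LYP-D3(BJ)/def2-SVP in the gas phase. For the height itself, the blind forecast of 37.0 kcal/mol for the barrier in electronic energy above the minimum at the reactant end of the path at B3LYP-D3(BJ)/def2-SVP in the gas phase was 31.2 kcal/mol too low.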